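I start with the drawing and read it atom by atom. Here is the chloro case: `Cl[C:10]([CH:6]=[C:4]=[O:9])=[O:2].CC[CH:3]=[O:8]>>CC[C@H:3]1[O:2][C:10](Cl)=[CH:6][C:4](=[O:9])[O:8]1`. C10 carries chlorine, a double bond to O2 and a single bond to C6. C6 is double-bonded to C4, and C4 is double-bonded to O9. The partner is `CC[CH:3]=[O:8]`, whose C3 is double-bonded to O8 and carries an ethyl group.

Now I mark what must change. O2-C3 forms. C4-O8 forms. C10-C6 rises to a double bond. O2-C10 drops to a single bond, C6-C4 drops to a single bond, and C3-O8 drops to a single bond. The product is `CC[C@@H:3]1[O:8][C:4](=[O:9])[CH:6]=[C:10](Cl)[O:2]1`, a six-membered ring as drawn. I walk round it to be sure: C3, O2, C10, C6, C4, O8, and back to C3. The chlorine stays on C10.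

All five members share these labels and these bonds. What varies is the group on C10. That group is one bond away from C10, and C10 is bonded to O2 and to C6, so it stands right beside one of the new bonds. I sort the members by the atom attached to C10. The methyl member starts from `C[C:10](=[O:2])[CH:6]=[C:4]=[O:9]` and the trifluoromethyl member from `[O:9]=[C:4]=[CH:6][C:10](=[O:2])C(F)(F)F`: carbon is attached to C10 in both. The isopropoxy member starts from `CC(C)O[C:10](=[O:2])[CH:6]=[C:4]=[O:9]` and the phenoxy member from `[O:9]=[C:4]=[CH:6][C:10](=[O:2])Oc1ccccc1`: oxygen is attached to C10 in both. The chloro member forms a group of its own, with chlorine there. That makes three groups.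

Two questions are open. How high is the barrier in each member? And which other quantity changes along with it?

I take the barriers now, and I need the ground rules for them. Barriers are counted from the separated molecules; unless something else is named they are given in electronic energy, in the gas phase, at ωB97M-V/def2-TZVP//B3LYP-D3(BJ)/def2-SVP. I begin with the chloro and methyl members. The barrier in electronic energy above the separated molecules at ωB97M-V/def2-TZVP//B3LYP-D3(BJ)/def2-SVP in the gas phase for the chloro member, 2.6 kcal/mol, and that for the methyl member, 2.8 kcal/mol, are about the same. Next I put the phenoxy member beside the trifluoromethyl member. The barrier in electronic energy above the separated molecules at ωB97M-V/def2-TZVP//B3LYP-D3(BJ)/def2-SVP in the gas phase for the phenoxy member, 3.5 kcal/mol, is higher than that for the trifluoromethyl member, 1.8 kcal/mol. One member remains, and the calculation gives a barrier for the isopropoxy member of 4.5 kcal/mol in electronic energy above the separated molecules at ωB97M-V/def2-TZVP//B3LYP-D3(BJ)/def2-SVP in the gas phase. Across the series I note a range of 2.7 kcal/mol between the lowest and the highest value of the barrier in electronic energy above the separated molecules at ωB97M-V/def2-TZVP//B3LYP-D3(BJ)/def2-SVP in the gas phase in the series.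

Now I test other quantities, one at a time, and I fix my terms before I do. By bond order is meant the Wiberg bond order in the IAO basis, by charge the IAO charge, at B3LYP-D3(BJ)/def2-SVP. How far has the reaction come at the saddle point? The transition state is early in all five members.

I turn to the two new bonds and start with O2-C3. In rising order of the length of O2-C3 at the transition state: the isopropoxy member, 2.19 Å, and the phenoxy member, 2.21 Å, and the chloro member, 2.22 Å, about the same; the methyl member, 2.32 Å; the trifluoromethyl member, 2.38 Å. Then I take C4-O8. In rising order of the length of C4-O8 at the transition state: the chloro member, 1.83 Å; the phenoxy member, 1.91 Å, and the isopropoxy member, 1.93 Å, about the same; the trifluoromethyl member, 2.04 Å; the methyl member, 2.14 Å. Which of the two new bonds has come further in the chloro and phenoxy members? At the transition state of the chloro member, O2-C3 is less advanced than C4-O8, and at the transition state of the phenoxy member, O2-C3 is less advanced than C4-O8.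

Does the C4-O8 distance at the transition state go along with the barrier?

Among the five members, in three of the four pairs that differ in both, the lower barrier in electronic energy above the separated molecules at ωB97M-V/def2-TZVP//B3LYP-D3(BJ)/def2-SVP in the gas phase goes with the longer C4-O8 distance at the transition state, in the other one with the shorter.

Next comes O2, the oxygen that starts on C10. The optimised structures carry a charge of -0.42 e on O2 at the transition state of the chloro member, a charge of -0.45 e on O2 at the transition state of the methyl member and a charge of -0.50 e on O2 at the transition state of the isopropoxy member. The other two members carry a charge of -0.48 e on O2 at the transition state of the phenoxy member and a charge of -0.43 e on O2 at the transition state of the trifluoromethyl member.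

Does the charge on O2 go along with the barrier?

Among the five members, in every pair that differs in both, the lower barrier in electronic energy above the separated molecules at ωB97M-V/def2-TZVP//B3LYP-D3(BJ)/def2-SVP in the gas phase goes with the less negative charge on O2 at the transition state.

My final quantity is the energy of the whole step, and I go through it by my three groups. With carbon on C10, the calculation has a reaction energy of -32.9 kcal/mol in electronic energy between the separate, relaxed molecules of the two sides at ωB97M-V/def2-TZVP//B3LYP-D3(BJ)/def2-SVP in the gas phase for the methyl member and a reaction energy of -32.0 kcal/mol in electronic energy between the separate, relaxed molecules of the two sides at ωB97M-V/def2-TZVP//B3LYP-D3(BJ)/def2-SVP in the gas phase for the trifluoromethyl member. With oxygen on C10, it has a reaction energy of -20.1 kcal/mol in electronic energy between the separate, relaxed molecules of the two sides at ωB97M-V/def2-TZVP//B3LYP-D3(BJ)/def2-SVP in the gas phase for the isopropoxy member and a reaction energy of -21.1 kcal/mol in electronic energy between the separate, relaxed molecules of the two sides at ωB97M-V/def2-TZVP//B3LYP-D3(BJ)/def2-SVP in the gas phase for the phenoxy member. With chlorine on C10, I find a reaction energy of -22.9 kcal/mol in electronic energy between the separate, relaxed molecules of the two sides at ωB97M-V/def2-TZVP//B3LYP-D3(BJ)/def2-SVP in the gas phase for the chloro member.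

Does the reaction energy go along with the barrier here?

Among the five members, in every pair that differs in both, the lower barrier in electronic energy above the separated molecules at ωB97M-V/def2-TZVP//B3LYP-D3(BJ)/def2-SVP in the gas phase goes with the lower reaction energy between the separate, relaxed molecules of the two sides.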